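The groups on and next to the reacting atoms can be read off the drawing: `C[Se@@:5](=[O:3])[C:8]1([CH3:2])CCCCCC1>>C[Se:5][OH:3].C1CCC[C:8](=[CH2:2])CC1`. The step drawn here, read from left to right, is a selenoxide syn elimination. In `C[Se@@:5](=[O:3])[C:8]1([CH3:2])CCCCCC1`, Se5 carries a methyl group, the oxide oxygen O3 and the ring carbon C8. Besides Se5, C8 bears the methyl carbon C2 and two methylene neighbours in the ring. That ring is a seven-membered carbocycle. C2 holds three hydrogens, one of them the named H2, and O3 holds none in the reactant. In the step, H2 passes from C2 to O3: the H2-C2 bond breaks and the H2-O3 bond forms. The C8-Se5 bond breaks in the same step. The C2-C8 bond rises to a double bond, and the bond between selenium and oxygen, drawn double on the left, is drawn single on the right. Two molecules result. One is `C[Se:5][OH:3]`, in which Se5 is bonded to a methyl group and to O3, now a hydroxyl oxygen. The other is `[CH2:2]=[C:8]1CCCCCC1`, in which ring carbon C8 is doubly bonded to the terminal methylene carbon C2. The zero of every barrier is the reactant at its lowest located minimum; the structures are the gas-phase ones throughout, and a solvent model is laid on them in single-point calculations; all barriers rest on electronic energies from B3LYP-D3(BJ)/def2-SVP. In a conductor-like polarizable continuum model of acetonitrile this step's barrier is 19.6 kcal/mol; in the SMD (solvation model based on density) continuum model of acetonitrile it is 19.2 kcal/mol, a shift of -0.4 kcal/mol with the change of model. With 148 steps of this class counted, eight of ten shifts lie from -0.7 kcal/mol to -0.1 kcal/mol, around a median of -0.4 kcal/mol; this step, itself counted, lies within that span. For a further step that belongs to this class, the barrier in the SMD model of acetonitrile is estimated as the one in the conductor-like model of acetonitrile less 0.4 kcal/mol; the margin that goes with the estimate is 0.3 kcal/mol, the farthest that the span runs from its median; such a margin leaves each model's own error aside; the margin of this class is larger than half of its median shift (0.3 kcal/mol against 0.4 kcal/mol): in eight of ten counted steps the barrier shifts the same way, by -0.7 kcal/mol at one end and -0.1 kcal/mol at the other, so the class gives the direction and not the size. For the step at hand, 19.6 kcal/mol less 0.4 kcal/mol gives 19.2 kcal/mol, the very value computed in the SMD model of acetonitrile, to the tenth; without the 0.4 kcal/mol of the rule the gap is 0.4 kcal/mol. On the same geometries the more reliable ωB97M-V/def2-TZVP puts this step's gas-phase barrier 8.2 kcal/mol higher than B3LYP-D3(BJ)/def2-SVP does.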